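Let us begin with what stands on the board, the oxazol-2-yl member as drawn: `C[C:8](=[O:7])[C:5](c1ncco1)=[C:6]=[O:3].[CH2:1]=[O:2]>>C[C:8]1=[C:5](c2ncco2)[C:6](=[O:3])[O:2][CH2:1][O:7]1`. An acetyl group and a ketene unit share C5, and the oxazol-2-yl ring hangs on that same carbon. Formaldehyde is the partner. Beside it we write the starting molecule of the isopropyl member, `CC(=O)C(=C=O)C(C)C`, with the same acetyl group and the same ketene unit. The partner stays formaldehyde.

O7-C1 and C6-O2 are the two bonds that form. C8-C5 rises to a double bond. O7-C8 drops to a single bond, C5-C6 drops to a single bond, and C1-O2 drops to a single bond. The product has a six-membered ring.

The one thing we change is the group on C5. C5 is an end of neither new bond. It stands next to C6, an end of C6-O2, and next to C8.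

The forecaster reasoned that the step would hang on how strongly C6 accepts O2. It argued that the oxazol-2-yl ring would pull density out of the ketene unit, and that the isopropyl group would push density in. From the structures one would then expect the oxazol-2-yl member to have the lower barrier. It also guessed a size for the gap between the two barriers.

Now we bring in energies: what follows is electronic energy at ωB97M-V/def2-TZVP on geometries from B3LYP-D3(BJ)/def2-SVP in the gas phase wherever nothing else is named, with each barrier counted from the separated molecules. On the ordering of the two members, the blind forecast that the oxazol-2-yl member would have the lower barrier holds: the barrier in electronic energy above the separated molecules at ωB97M-V/def2-TZVP//B3LYP-D3(BJ)/def2-SVP in the gas phase for the oxazol-2-yl member, 5.3 kcal/mol, is lower than that for the isopropyl member, 7.6 kcal/mol. The blind forecast of 2.0 kcal/mol for the gap by which the oxazol-2-yl member would lie below the other, both barriers taken in electronic energy above the separated molecules at ωB97M-V/def2-TZVP//B3LYP-D3(BJ)/def2-SVP in the gas phase, came out 0.3 kcal/mol too small, which counts as a hit. Stepping across the board from one member to the other, the barrier in electronic energy above the separated molecules at ωB97M-V/def2-TZVP//B3LYP-D3(BJ)/def2-SVP in the gas phase of the isopropyl member lies 2.3 kcal/mol above that of the oxazol-2-yl member.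

Now we look at each saddle point. By bond order is meant the Wiberg bond order in the IAO basis, by charge the IAO charge, at B3LYP-D3(BJ)/def2-SVP. The changed group stands next to C6, and we keep our eye on C6-O2, with O7-C1 beside it. The oxazol-2-yl saddle point shows O7-C1 at 2.14 Å and C6-O2 at 2.11 Å at the transition state of the oxazol-2-yl member, and C6-O2 and O7-C1 are about equally far along at the transition state of the oxazol-2-yl member. Turning to the isopropyl side, O7-C1 at the transition state of the isopropyl member, 2.11 Å, and C6-O2, 2.13 Å, are about the same, and at the transition state of the isopropyl member, O7-C1 and C6-O2 are about equally far along. The two members are about the same in the C6-O2 distance, the charge on O7, the charge on C1 and the charge on O2, all at the transition state.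

On C6 itself we find 0.51 e on C6 at the transition state of the oxazol-2-yl member, beside 0.49 e on C6 at the transition state of the isopropyl member. As for the place of the saddle point along the path, the transition state is early in both members.

Where the step ends, the reaction energy in electronic energy between the separate, relaxed molecules of the two sides at ωB97M-V/def2-TZVP//B3LYP-D3(BJ)/def2-SVP in the gas phase for the oxazol-2-yl member, -34.8 kcal/mol, and that for the isopropyl member, -34.7 kcal/mol, are about the same. We close on the barriers once more: the barrier in electronic energy above the separated molecules at B3LYP-D3(BJ)/def2-SVP in the gas phase for the isopropyl member, 3.2 kcal/mol, is higher than that for the oxazol-2-yl member, 0.7 kcal/mol.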